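`C[C@@H:6]1[C:9](=[O:4])[CH2:7][CH:2]=[C:1]1c1cccc(C(F)(F)F)c1`

C9 is the carbonyl carbon of a five-membered cyclic ketone and carries O4. One ring neighbour of C9 is C6, which bears a methyl group; the other is the methylene carbon C7. C6 is also bonded to C1, which bears an aryl ring with a trifluoromethyl group, and C7 is bonded to C2. C1 and C2 share the one double bond of the ring.

The step as drawn is `C[C@@H:6]1[C:9](=[O:4])[CH2:7][CH:2]=[C:1]1c1cccc(C(F)(F)F)c1>>C/[CH:6]=[C:1](\c1cccc(C(F)(F)F)c1)[CH:2]=[CH2:7].[C-:9]#[O+:4]`.

The step drawn here, read from left to right, is a cheletropic loss of carbon monoxide from a cyclic ketone to a diene.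

Bonds C6-C9 and C7-C9 break, C6-C1 and C2-C7 rise to double bonds, and C1-C2 drops to a single bond, while C9 and O4 leave as carbon monoxide. How high is the barrier to this change? The forecaster reasoned that loss of carbon monoxide from a five-membered ring with a single internal double bond should be symmetry-hindered in the suprafacial sense (a mistake, as this suprafacial loss is thermally symmetry-allowed), and that the saddle point should lie high in energy. The forecaster judged that the aryl ring and the methyl group should help only modestly. On the energy of the whole step, the forecaster argued that two carbon-carbon single bonds would be traded for two carbon-carbon pi bonds, mistakenly leaving out the loss of the C1-C2 pi bond, and that the triple bond of carbon monoxide would replace a ketone double bond. Opening the ring and conjugating the aryl-substituted diene should bring the balance to a slightly uphill value.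

Unless something else is named, an energy here is an electronic energy at ωB97M-V/def2-TZVP on geometries from B3LYP-D3(BJ)/def2-SVP in the gas phase, and a barrier is counted from the reactant at its lowest located minimum.

For the saddle point of this step, the calculation gives a barrier of 55.5 kcal/mol in electronic energy above the reactant at its lowest located minimum at ωB97M-V/def2-TZVP//B3LYP-D3(BJ)/def2-SVP in the gas phase.

The blind forecast of 62.0 kcal/mol for the barrier in electronic energy above the reactant at its lowest located minimum at ωB97M-V/def2-TZVP//B3LYP-D3(BJ)/def2-SVP in the gas phase lies 6.5 kcal/mol over the calculated value.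

The same saddle point can be carried through several levels: keeping the structures of the saddle point and of the minima on both sides as B3LYP-D3(BJ)/def2-SVP gave them, the barrier in electronic energy above the reactant at its lowest located minimum in the gas phase is 53.5 kcal/mol at B3LYP-D3(BJ)/def2-SVP, 60.3 kcal/mol at PBE0-D3(BJ)/def2-SVP, 56.5 kcal/mol at PBE0-D3(BJ)/def2-TZVP and 55.5 kcal/mol at ωB97M-V/def2-TZVP.

Stepping through this series, going from B3LYP-D3(BJ)/def2-SVP to PBE0-D3(BJ)/def2-SVP//B3LYP-D3(BJ)/def2-SVP, in electronic energy in the gas phase, raises the barrier, counted from the reactant at its lowest located minimum, by 6.8 kcal/mol.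

Likewise, going from B3LYP-D3(BJ)/def2-SVP to PBE0-D3(BJ)/def2-TZVP//B3LYP-D3(BJ)/def2-SVP, in electronic energy in the gas phase, raises the barrier, counted from the reactant at its lowest located minimum, by 3.0 kcal/mol.

The path closes with a 29.4 kcal/mol reaction energy in electronic energy between the minima at the two ends of the path at B3LYP-D3(BJ)/def2-SVP in the gas phase.

The same two minima also show a 25.1 kcal/mol reaction energy in electronic energy between the minima at the two ends of the path at ωB97M-V/def2-TZVP//B3LYP-D3(BJ)/def2-SVP in the gas phase.

Separating the fragments yields a 25.0 kcal/mol reaction energy in electronic energy between the separate, relaxed molecules of the two sides at ωB97M-V/def2-TZVP//B3LYP-D3(BJ)/def2-SVP in the gas phase.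

The blind forecast of 8.0 kcal/mol for the reaction energy in electronic energy between the separate, relaxed molecules of the two sides at ωB97M-V/def2-TZVP//B3LYP-D3(BJ)/def2-SVP in the gas phase lies 17.0 kcal/mol under the calculated value.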